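Question: for the loss of methane from `[CH3:1][CH2:2][N:7](O)C(C)=O`, how does the barrier move when the saddle point and its two minima are taken from the level of their optimisation to other levels?

The bonds change in a ring of three atoms at the saddle point, made of C1, C2 and H2. In the reactant `CC(=O)[N:7](O)[CH2:2][CH3:1]` the carbon C2 is bonded to the nitrogen N7, to the methyl carbon C1 and to the hydrogen H2. N7 also bears a hydroxyl group and an acetyl group, and neither of these takes part. In the step `CC(=O)[N:7](O)[CH2:2][CH3:1]>>[H]/[C-:2]=[N+:7](\O)C(C)=O.[CH4:1]` the bond C2-C1 breaks and the bond C2-H2 breaks, while the bond C1-H2 forms. The methyl group leaves with the hydrogen of its neighbour as methane, `C`. What stays is `[H]/[C-:2]=[N+:7](\O)C(C)=O`, drawn with a negative formal charge on C2 and a positive one on N7, and C2-N7 rises to a double bond. C2 keeps a single hydrogen and gives up two of its partners in the same step.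

Two things are open. By how much does the barrier move on going from the geometry's own level to each of the others? And how high is the barrier at each of them?

The convention comes before any energy: the level is B3LYP-D3(BJ)/def2-SVP in the gas phase and the energies are given in electronic energy, unless something else is named; a barrier is counted from the minimum at the reactant end of the path.

The levels are taken in this order: the geometry's own level, then the same one with the dispersion term left out, then the two levels with the triple-zeta basis set. The other levels are single points on the optimised saddle point and minima.

As for the dispersion term, at B3LYP-D3(BJ)/def2-SVP, in electronic energy, the D3(BJ) dispersion term moves the barrier, counted from the minimum at the reactant end of the path, by 0.1 kcal/mol, which counts as about the same.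

Next comes the change to another level altogether. According to the calculation, set against B3LYP-D3(BJ)/def2-SVP, M06-2X/def2-TZVP//B3LYP-D3(BJ)/def2-SVP raises the barrier, counted from the minimum at the reactant end of the path, by 4.3 kcal/mol, both in electronic energy in the gas phase.

For the remaining level the calculation finds that, set against B3LYP-D3(BJ)/def2-SVP, ωB97M-V/def2-TZVP//B3LYP-D3(BJ)/def2-SVP raises the barrier, counted from the minimum at the reactant end of the path, by 3.3 kcal/mol, both in electronic energy in the gas phase.

Now the barriers themselves, in the same order of levels. The calculation gives that, with the saddle point and the minima on both sides kept as optimised at B3LYP-D3(BJ)/def2-SVP, the barrier in electronic energy above the minimum at the reactant end of the path in the gas phase comes to 83.8 kcal/mol at B3LYP-D3(BJ)/def2-SVP, 83.7 kcal/mol at B3LYP/def2-SVP, 88.1 kcal/mol at M06-2X/def2-TZVP and 87.1 kcal/mol at ωB97M-V/def2-TZVP.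

What does the step cost between its two end points, from the reactant to the pair of products? At the geometry's own level the calculation gives a 63.7 kcal/mol reaction energy in electronic energy between the minima at the two ends of the path at B3LYP-D3(BJ)/def2-SVP in the gas phase. With the dispersion term left out it gives a 62.3 kcal/mol reaction energy in electronic energy between the minima at the two ends of the path at B3LYP/def2-SVP//B3LYP-D3(BJ)/def2-SVP in the gas phase. The third level in the order gives a 65.1 kcal/mol reaction energy in electronic energy between the minima at the two ends of the path at M06-2X/def2-TZVP//B3LYP-D3(BJ)/def2-SVP in the gas phase. The fourth gives a 63.1 kcal/mol reaction energy in electronic energy between the minima at the two ends of the path at ωB97M-V/def2-TZVP//B3LYP-D3(BJ)/def2-SVP in the gas phase.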